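At the reactant end of the path stand two separate molecules, each with its bonds as drawn. The reaction is `[CH2:4]=[S+:2][O-:3].CC(C)C(=O)[CH:6]=[CH2:5]>>CC(C)C(=O)[C@H:6]1[O:3][S:2][CH2:4][CH2:5]1`.

The step drawn here, read from left to right, is a 1,3-dipolar cycloaddition of a sulfine (a thiocarbonyl oxide) to an alkene.

In the sulfine `[CH2:4]=[S+:2][O-:3]`, C4 is a methylene carbon doubly bonded to S2, and S2 is singly bonded to O3; the drawing puts a plus sign on S2 and a minus sign on O3. In `[CH2:5]=[CH:6]C(=O)C(C)C`, a ketone, the carbonyl carbon carries an isopropyl group on one side and C6 on the other. C6 is doubly bonded to C5, the terminal methylene carbon of the alkene. The isopropyl group and the carbonyl group take part in neither new bond.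

The drawing calls for two new bonds between these molecules. C4-C5 forms between the two methylene carbons. O3-C6 forms between the oxygen of the sulfine and the carbon that bears the carbonyl group. C4-S2 drops to a single bond, and C5-C6 drops to a single bond. O3 stays joined to S2 and S2 to C4, so the three atoms of the sulfine enter the ring as one chain. The ring of `CC(C)C(=O)[C@@H:6]1[CH2:5][CH2:4][S:2][O:3]1` holds five atoms, O3, S2, C4, C5 and C6, and the carbonyl group stands outside it on C6. The drawn product carries neither sign.

What follows is electronic energy at B3LYP-D3(BJ)/def2-SVP in the gas phase wherever nothing else is named, with each barrier counted from the complex of the two partners. By bond order is meant the Wiberg bond order in the IAO basis. The pairs of atoms to look at are C4 with C5 and O3 with C6: 2% into the stretch of the path in which the bonds change, the electronic energy at B3LYP-D3(BJ)/def2-SVP in the gas phase stands at 5.2 kcal/mol above the complex of the two partners; C4-C5 is 2.66 Å long (bond order 0.07), O3-C6 is 2.65 Å long (0.05).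

How high is the climb to the transition state? The calculation finds a 13.5 kcal/mol barrier in electronic energy above the complex of the two partners at B3LYP-D3(BJ)/def2-SVP in the gas phase. Beside it stands a 21.6 kcal/mol barrier in electronic energy above the complex of the two partners at ωB97M-V/def2-TZVP//B3LYP-D3(BJ)/def2-SVP in the gas phase.

Where on the path does this transition state lie? The transition state comes at 37% of the stretch of the path in which the bonds change. Judged by how far the bond changes have come, the transition state is early.

Do the two new bonds change together or one after the other? Along the path C4-C5 changes before O3-C6. C4-C5 reaches half of its change at 39% of the stretch of the path in which the bonds change, and O3-C6 reaches half of its change at 62% of that stretch. The path has a single stage.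

Which of the two new bonds has come further at the transition state? C4-C5 is further along than O3-C6 at the transition state.

The same two bonds, C4-C5 and O3-C6, come up once again in the calculation: 98% into the stretch of the path in which the bonds change, the electronic energy at B3LYP-D3(BJ)/def2-SVP in the gas phase stands at 24.5 kcal/mol below the complex of the two partners; C4-C5 is 1.54 Å long (bond order 1.00), O3-C6 is 1.62 Å long (0.86).

The point at 98% of that stretch is not the path's end: its energy stands 11.4 kcal/mol above the minimum at the product end of the path.

The step as a whole has a reaction energy in electronic energy between the minima at the two ends of the path at B3LYP-D3(BJ)/def2-SVP in the gas phase that comes to -35.9 kcal/mol. Oxidised sulfur needs a larger basis than def2-SVP. B3LYP-D3(BJ)/def2-SVP puts this step's reaction energy too low: on the same geometries ωB97M-V/def2-TZVP gives -29.8 kcal/mol.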